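`CC(=O)[N-:7]/[N+:2](C)=[N:1]/C.C[C:9]#[C:8]C(F)(F)F`

An acetyl group sits on N7, a methyl group on N2 and another methyl group on N1, while on the other reactant a methyl group sits on C9 and a trifluoromethyl group on C8: `CC(=O)[N-:7]/[N+:2](C)=[N:1]/C.C[C:9]#[C:8]C(F)(F)F>>CC(=O)[N:7]1[N:2](C)[N:1](C)[C:9](C)=[C:8]1C(F)(F)F`. As drawn, from left to right, this step is a 1,3-dipolar cycloaddition of an azimine to an alkyne.

The azimine, `CC(=O)[N-:7]/[N+:2](C)=[N:1]/C`, is a chain of three nitrogen atoms, running N7, N2, N1. Formal charges are drawn on this chain, a negative one on N7 and a positive one on N2, and N1 and N2 are joined by a double bond. N7 is the end of the chain that carries the acetyl group, with the carbonyl carbon of that group bonded directly to this reacting atom. No bond to the carbonyl oxygen or to the methyl group of the acetyl group changes in this step. N1, the other end of the chain, carries a methyl group, and N2, in the middle, carries one as well.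

The alkyne, `C[C:9]#[C:8]C(F)(F)F`, has C9 and C8 joined by a triple bond. Its two ends differ as drawn: C9 bears a methyl group, and C8 bears a carbon with three fluorine atoms on it. The two ends of the nitrogen chain differ as well, and the reaction as drawn pairs them in one particular way: N1 meets C9, and N7 meets C8.

Two bonds form in this step, N1-C9 and N7-C8. N1-N2 drops to a single bond. C9-C8, a triple bond in the alkyne, stands as a double bond in the product. No bond breaks outright in the drawn reaction.

The product, `CC(=O)[N:7]1[C:8](C(F)(F)F)=[C:9](C)[N:1](C)[N:2]1C`, contains a five-membered ring of three nitrogen atoms and two carbon atoms. Going round it from N7, the ring runs through N2, N1, C9 and C8 and back to N7. Every group stays on the atom that bore it in the reactants, which places the acetyl group on N7 beside the trifluoromethyl group on C8, and the methyl group on N1 beside the methyl group on C9. The formal charges of the azimine are gone: the product is drawn with none.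

Counted from the complex of the two partners, the energies are electronic, at B3LYP-D3(BJ)/def2-SVP in the gas phase; how far a bond has come is measured by the share made of its change in Wiberg bond order from end to end of the path. 19.2 kcal/mol is the barrier, -51.3 kcal/mol the reaction energy. The saddle point in numbers: N1-C9 2.13 Å (bond order 0.34) and N7-C8 2.19 Å (bond order 0.29). On the mean the two forming bonds have come 30% of their way at the saddle point; the 158 steps of its class computed alike show a median of 30%, eight of ten between 28% and 32%: this step lies inside that span. These steps split at their median reaction energy, -51.5 kcal/mol: the more downhill half has its saddle points at a median of 29%, the other half at 30%: within a point of each other: in this class the two halves do not part; this step is of the less downhill half. Three classes computed alike, in the order of their median reaction energies, each with that median and with the median of how far the bonds have come at its saddle points: this step's class, 158 steps: -51.5 kcal/mol, 30%; a hetero-Diels-Alder reaction of a diene with a heterodienophile, 614 steps: -15.4 kcal/mol, 43%; a 1,5-shift of an acyl group between the two oxygens of an enol ester of a 1,3-dicarbonyl compound, 73 steps: +0.3 kcal/mol, 50%. On a next step of this step's class allow for 2 points to either side of the class's median: eight of ten or more of its steps lie within that.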